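`CC(C)(c1cccc(Cl)c1)[C:5]#[CH:9].C[S:7][OH:2]>>CC(C)(c1cccc(Cl)c1)[C:5](=[CH2:9])[S@@:7](C)=[O:2]`

`COC(=O)CC(C)(C)[C:5]#[CH:9].C[S:7][OH:2]>>COC(=O)CC(C)(C)[C:5](=[CH2:9])[S@@:7](C)=[O:2]`

One class holds both reactions shown: taken from left to right as drawn, either one is a syn addition of a sulfenic acid to an alkyne over five centres, giving the vinyl sulfoxide.

The 3-chlorophenyl member and the (methoxycarbonyl)methyl member share the sulfenic acid `C[S:7][OH:2]`, whose S7 carries a methyl group and whose O2 carries H2. They also share the reacting end of the alkyne: a terminal triple bond between C5 and C9, with one hydrogen on C9 and a quaternary carbon on C5, that carbon bearing two methyl groups. Two molecules, alkyne and acid, stand on the left-hand side of each reaction. One molecule stands on the right-hand side: the vinyl sulfoxide `[CH2:9]=[C:5]([S@@:7](C)=[O:2])C(C)(C)c1cccc(Cl)c1` in the 3-chlorophenyl member and `[CH2:9]=[C:5]([S@@:7](C)=[O:2])C(C)(C)CC(=O)OC` in the (methoxycarbonyl)methyl member. The right-hand side has two bonds that the left-hand side lacks: C5-S7, joining sulfur to the internal alkyne carbon, and C9-H2, placing the hydrogen of the acid on the terminal carbon. O2-H2 is lost. C9-C5 is drawn triple on the left-hand side and double on the right-hand side, and the sulfur-oxygen bond is drawn single on the left-hand side and double on the right-hand side. The one changed group is the remaining substituent on the quaternary carbon: a chlorine-bearing benzene ring in the 3-chlorophenyl member, and in the (methoxycarbonyl)methyl member a methylene linking that carbon to the ester group. On each side, the quaternary carbon stands between this group and C5.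

Gas phase and electronic energy are common to the four reaction energies; reaction energies are ranked with their signs, the more negative being the lower, and not ranked at 1.0 kcal/mol or less apart; the structures of reactants and products were optimised once, at B3LYP-D3(BJ)/def2-SVP, and both levels use them; either member's reaction energy is a difference between the separate, relaxed molecules of the two sides: right-hand side less left-hand side.

The 3-chlorophenyl member's reaction energy at B3LYP-D3(BJ)/def2-SVP amounts to -27.6 kcal/mol, the (methoxycarbonyl)methyl member's to -27.3 kcal/mol; the two differ by 0.3 kcal/mol: too close to call.

Taken at B3LYP-D3(BJ)/def2-TZVP, the reaction energy is -32.4 kcal/mol in the 3-chlorophenyl member's case and -30.2 kcal/mol in the (methoxycarbonyl)methyl member's: the 3-chlorophenyl member is lower in reaction energy by 2.2 kcal/mol.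

The (methoxycarbonyl)methyl member's reaction energy less the 3-chlorophenyl member's equals the energy of an exchange on paper, in which the (methoxycarbonyl)methyl member's reaction runs forwards and the 3-chlorophenyl member's backwards.

The shifts from B3LYP-D3(BJ)/def2-SVP to B3LYP-D3(BJ)/def2-TZVP are -4.8 kcal/mol (the 3-chlorophenyl member) and -2.9 kcal/mol (the (methoxycarbonyl)methyl member); with its sign, the difference is +0.3 kcal/mol before and +2.2 kcal/mol after the change, 1.9 kcal/mol apart.

The count for this class covers 217 pairs built from 172 reactions: the median shift of a reaction energy is 5.9 kcal/mol in size, the median change of a difference 0.4 kcal/mol; eight in ten differences change by 1.2 kcal/mol or less; 144 pairs can be ranked at B3LYP-D3(BJ)/def2-SVP, and at B3LYP-D3(BJ)/def2-TZVP the ranking is unchanged in 120, reversed in none and lost, as too close, in 24; the pairs counted for the class include this pair.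

Given a further pair from this class, take the difference at B3LYP-D3(BJ)/def2-TZVP to be its value at B3LYP-D3(BJ)/def2-SVP: within 1.2 kcal/mol of that value eight times out of ten; the lower member stays the lower in 120 of 144 pairs that can be ranked; a difference changes by 0.4 kcal/mol in the median, a reaction energy on its own shifts by 5.9 kcal/mol: at least twice as much; the counts compare one setting with the other and give no verdict on either level.

This pair: a change of 1.9 kcal/mol in the difference, outside the 1.2 kcal/mol that covers eight pairs in ten; and a ranking is possible at B3LYP-D3(BJ)/def2-TZVP (the 3-chlorophenyl member lower) but not at B3LYP-D3(BJ)/def2-SVP.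

How often such an estimate holds was counted on some computed cases of the class; for further cases it may hold less often.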